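`[CH3:1][OH:4].FC(F)[C:6](c1cccc(C(F)(F)F)c1)=[O:9]`

The bonds to be made are H1-C6 and H4-O9, and the bonds to be broken are H1-C1 and O4-H4, in the reaction `[CH3:1][OH:4].FC(F)[C:6](c1cccc(C(F)(F)F)c1)=[O:9]>>[CH2:1]=[O:4].FC(F)[C@H:6](c1cccc(C(F)(F)F)c1)[OH:9]`. The step drawn here, read from left to right, is an uncatalysed transfer of two hydrogens from an alcohol to a carbonyl group.

What is the alcohol here? It is methanol, `[CH3:1][OH:4]`. C1 carries H1 and two further hydrogens that bear no label, and its one other neighbour is O4. O4 carries H4. This carbon has no carbon substituent at all, and the two unnamed hydrogens stay on C1 throughout the step as drawn.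

What is the carbonyl partner? It is a ketone, `[O:9]=[C:6](c1cccc(C(F)(F)F)c1)C(F)F`. C6 is double-bonded to O9 and carries two carbon substituents: a difluoromethyl group and a benzene ring. That ring bears a trifluoromethyl group meta to C6. C6 has no hydrogen in this molecule, and O9 has no neighbour apart from C6.

Where does each hydrogen go? H1 passes from C1 to C6, from carbon to carbon. H4 passes from O4 to O9, from oxygen to oxygen. The two hydrogens leave neighbouring atoms of methanol and arrive at the two ends of the ketone's carbonyl group.

What happens to the two carbon-oxygen bonds? C1-O4 rises to a double bond. C6-O9 drops to a single bond.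

What is new in the products? One product is formaldehyde, `[CH2:1]=[O:4]`, with its new double bond between C1 and O4. The other is the secondary alcohol `[OH:9][C@@H:6](c1cccc(C(F)(F)F)c1)C(F)F`: C6 now bears the former H1 and is drawn as a stereocentre with a defined configuration, and O9 now bears the former H4.

On geometries from B3LYP-D3(BJ)/def2-SVP throughout: electronic energies in the gas phase, with barriers from the separated molecules. At B3LYP/def2-SVP this step's barrier is 26.2 kcal/mol, at B3LYP-D3(BJ)/def2-SVP 21.4 kcal/mol: a move by -4.8 kcal/mol. That move has a median of -4.9 kcal/mol in its class (38 steps computed alike) and runs from -7.0 kcal/mol to -4.0 kcal/mol in eight of ten: this step lies inside that span. For a next step of this class computed alike: add the class's median to the barrier at B3LYP/def2-SVP and allow for 2.1 kcal/mol: so near the sum came to the barrier at B3LYP-D3(BJ)/def2-SVP in eight of ten or more of these steps. For this step the sum is 21.3 kcal/mol and the barrier at B3LYP-D3(BJ)/def2-SVP 21.4 kcal/mol: 0.1 kcal/mol apart, within the allowance. This step's barrier is better taken from ωB97M-V/def2-TZVP, which on the same geometries gives 30.6 kcal/mol.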